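Let us start with what is drawn on the board. The reactant is `C=CN(O)NCC`, and with the labels on the reacting atoms it is `CC[NH:4][N:8]([OH:1])[CH:2]=[CH2:7]`. N8 is the hub of the molecule. It carries a hydroxyl group made of O1 and H1, a vinyl group made of C2 and C7, and the ethylamino nitrogen N4. C7 is the methylene end of the vinyl group, and C2 is the carbon bonded to N8. N4 keeps its own hydrogen and its ethyl group throughout. The product is `CC[NH:4][CH:2]([CH3:7])[N:8]=[O:1]`.

Now we read off what must happen. C7-H1 forms, and C7 ends as a methyl carbon. N4-C2 forms. O1-H1 breaks. N8-N4 breaks. N8-O1 rises to a double bond, which gives the nitroso group. C2-C7 drops to a single bond. The reacting atoms form a ring of six atoms at the transition state.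

What would we say from the structures alone? The forecaster reasoned that the hydrogen transfer should be the easiest motion to start. It pictured H1 swinging from oxygen to the methylene end through the cyclic array. The forecaster thought that this motion would leave the inner vinyl carbon short of electrons and ready to take up the amino nitrogen. The walk of that nitrogen from its neighbour to carbon was expected to be the harder part, and it was expected to come afterwards as a second phase of the same path. The forecaster concluded that the transition state should sit midway. The barrier was expected to be high, with part of the cost paid back by the nitroso group.

Now we go to the calculation, and two conventions come before any value. For the energies, energies are given in electronic energy at B3LYP-D3(BJ)/def2-SVP in the gas phase, unless something else is named, and a barrier is counted from the minimum at the reactant end of the path. For the electronic bookkeeping, the charges are IAO charges and the bond orders are of Wiberg's kind, in the IAO basis.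

Where does the top of the path lie? In the calculation, the transition state comes at 43% of the stretch of the path in which the bonds change. Let us look just past that place, at all four bonds that form or break, and ask how H1 stands between O1 and C7 while N4 sits between N8 and C2: 50% into the stretch of the path in which the bonds change, the electronic energy at B3LYP-D3(BJ)/def2-SVP in the gas phase stands at 56.0 kcal/mol above the minimum at the reactant end of the path; C7-H1 is 1.68 Å long (bond order 0.28), N4-C2 is 1.53 Å long (0.80), O1-H1 is 1.10 Å long (0.59), N8-N4 is 1.62 Å long (0.74).

Which bond sets off the change, then? The blind forecast that C7-H1 would change before N4-C2 along the path does not hold: along the path N4-C2 changes before C7-H1. For the hydrogen itself, along the path O1-H1 and C7-H1 change together. For the two bonds at N4, along the path N8-N4 lags behind N4-C2.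

About the number of phases, the blind forecast that the path would run in two stages does not hold: the path runs in one stage. On the place of the saddle point among the bond changes, the forecast that the transition state would be central does not hold: judged by how far the bond changes have come, the transition state is early.

Next we walk to the product end of the stretch. There the thing to look at is the distance between the two nitrogens, beside the two new bonds at C7 and C2: 98% into the stretch of the path in which the bonds change, the electronic energy at B3LYP-D3(BJ)/def2-SVP in the gas phase stands at 0.3 kcal/mol above the minimum at the reactant end of the path; C7-H1 is 1.10 Å long (bond order 0.93), N4-C2 is 1.45 Å long (0.98), O1-H1 is 2.13 Å long (0.02), N8-N4 is 2.07 Å long (0.21).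

The height is left. The path's own top corresponds to a barrier of 57.2 kcal/mol in electronic energy above the minimum at the reactant end of the path at B3LYP-D3(BJ)/def2-SVP in the gas phase. Single points on the same geometries yield a barrier of 54.7 kcal/mol in electronic energy above the minimum at the reactant end of the path at ωB97M-V/def2-TZVP//B3LYP-D3(BJ)/def2-SVP in the gas phase. As to that height, the blind forecast of 42.0 kcal/mol for the barrier in electronic energy above the minimum at the reactant end of the path at B3LYP-D3(BJ)/def2-SVP in the gas phase lies 15.2 kcal/mol under the calculated value.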